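Look first at what sits around the reacting atoms. In `C=C[C:1]#[N+:4][O-:3]` the carbon C1 carries a vinyl group and is joined to N4, which bears the oxide oxygen O3. In `CC(=O)O[CH:8]=[C:6](C)C` the carbon C8 carries the acetoxy group and one hydrogen, and C6 carries two methyl groups. What has to happen? C1-C8 forms and O3-C6 forms, and the product `C=C[C:1]1=[N:4][O:3][C:6](C)(C)[C@H:8]1OC(C)=O` is a ring of five atoms.

How high would you put the climb, with structures alone in front of you? The forecaster reasoned that the two methyl groups on C6 would resist the approach of O3. It thought that the vinyl group should steady the nitrile oxide and cost it some reactivity, while the acetoxy group was expected to help as a donor. For the reaction energy the forecaster argued that trading pi bonds for two sigma bonds should release a great deal, and it expected some of that to be taken back by lost conjugation in both partners.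

Now the numbers need a convention: barriers are counted from the separated molecules; unless something else is named they are given in electronic energy, in the gas phase, at ωB97M-V/def2-TZVP//B3LYP-D3(BJ)/def2-SVP. For this saddle point the calculation gives a 15.1 kcal/mol barrier in electronic energy above the separated molecules at ωB97M-V/def2-TZVP//B3LYP-D3(BJ)/def2-SVP in the gas phase. On the height of the climb, the blind forecast of 14.0 kcal/mol for the barrier in electronic energy above the separated molecules at ωB97M-V/def2-TZVP//B3LYP-D3(BJ)/def2-SVP in the gas phase came out 1.1 kcal/mol too low, which counts as a hit. The blind forecast of -42.0 kcal/mol for the reaction energy in electronic energy between the separate, relaxed molecules of the two sides at ωB97M-V/def2-TZVP//B3LYP-D3(BJ)/def2-SVP in the gas phase came out 10.9 kcal/mol too high.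

Is that one figure the whole barrier? Walk through the kinds of energy. With vibrations included, going from electronic energy to electronic energy with zero-point energy at B3LYP-D3(BJ)/def2-SVP in the gas phase moves the barrier, counted from the separated molecules, by 0.8 kcal/mol, which counts as about the same. One step on, going from electronic energy to enthalpy at B3LYP-D3(BJ)/def2-SVP in the gas phase moves the barrier, counted from the separated molecules, by 0.3 kcal/mol, which counts as about the same. Then comes the free energy, where going from electronic energy to free energy (harmonic, 1 atm) at B3LYP-D3(BJ)/def2-SVP in the gas phase raises the barrier, counted from the separated molecules, by 13.7 kcal/mol.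

What is the treatment of low modes after Grimme? Each vibration's entropy is placed between that of a harmonic oscillator and that of a free rotor, the softer the vibration the closer to the rotor, while zero-point energy and enthalpy stay harmonic. Treated that way, you get a 29.3 kcal/mol barrier in free energy (low modes after Grimme, 1 atm) above the separated molecules at ωB97M-V/def2-TZVP//B3LYP-D3(BJ)/def2-SVP in the gas phase. Change the standard state and the same saddle point has a 27.4 kcal/mol barrier in free energy (low modes after Grimme, 1 M) above the separated molecules at ωB97M-V/def2-TZVP//B3LYP-D3(BJ)/def2-SVP in the gas phase.

And from where do you count? The two partners can form a complex, and from that zero the calculation finds a 21.8 kcal/mol barrier in electronic energy above the complex of the two partners at ωB97M-V/def2-TZVP//B3LYP-D3(BJ)/def2-SVP in the gas phase.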